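Which number is meant when someone quotes "the barrier" of a step like this one?

Let us start with the atoms that react, in `C/[CH:1]=[CH:4]/[CH-:3][N+:8]#[C:6]c1cccc(F)c1>>C[C@H:1]1[CH:4]=[CH:3][N:8]=[C:6]1c1cccc(F)c1`. C1 carries the methyl group and is doubly bonded to C4. C3 bears the formal negative charge and is joined to N8, which bears the formal positive charge. C6, triple-bonded to N8, carries the fluorophenyl group. The new bond is C6-C1, and the product has a five-membered ring of C1, C4, C3, N8 and C6. In the drawing, C4-C1 drops to a single bond, C6-N8 drops to a double bond and C3-C4 rises to a double bond.

As drawn, from left to right, this step is a 1,5-electrocyclisation of a C-vinyl nitrile ylide.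

So there are three things to ask. How high is the saddle point between these two structures? How does that height depend on the kind of energy quoted? And how does it depend on the level of theory?

We need a starting convention: unless something else is named, barriers are counted from the reactant at its lowest located minimum and given in electronic energy, in the gas phase, at ωB97M-V/def2-TZVP//B3LYP-D3(BJ)/def2-SVP. On that footing, the calculation gives a 9.2 kcal/mol barrier above the reactant at its lowest located minimum, in electronic energy at ωB97M-V/def2-TZVP//B3LYP-D3(BJ)/def2-SVP in the gas phase.

Now let us walk away from the bare electronic energy, one kind at a time. The first correction leaves the step with a 9.1 kcal/mol barrier above the reactant at its lowest located minimum, in electronic energy with zero-point energy at ωB97M-V/def2-TZVP//B3LYP-D3(BJ)/def2-SVP in the gas phase. Next comes an 8.4 kcal/mol barrier above the reactant at its lowest located minimum, in enthalpy at ωB97M-V/def2-TZVP//B3LYP-D3(BJ)/def2-SVP in the gas phase.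

The free energy of activation is the Gibbs energy of the transition state minus the Gibbs energy of the reactant it starts from. Its harmonic form gives a 10.3 kcal/mol barrier above the reactant at its lowest located minimum, in free energy (harmonic, 1 atm) at ωB97M-V/def2-TZVP//B3LYP-D3(BJ)/def2-SVP in the gas phase. A different handling of the low modes gives a 10.0 kcal/mol barrier above the reactant at its lowest located minimum, in free energy (low modes after Grimme, 1 atm) at ωB97M-V/def2-TZVP//B3LYP-D3(BJ)/def2-SVP in the gas phase. A change of standard state then brings a 10.3 kcal/mol barrier above the reactant at its lowest located minimum, in free energy (harmonic, 1 M) at ωB97M-V/def2-TZVP//B3LYP-D3(BJ)/def2-SVP in the gas phase. The same change, applied to the Grimme treatment, brings a 10.0 kcal/mol barrier above the reactant at its lowest located minimum, in free energy (low modes after Grimme, 1 M) at ωB97M-V/def2-TZVP//B3LYP-D3(BJ)/def2-SVP in the gas phase.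

Now hold the geometries fixed and vary the level instead. With the saddle point and the minima on both sides kept as optimised at B3LYP-D3(BJ)/def2-SVP, the barrier in electronic energy above the reactant at its lowest located minimum in the gas phase comes to 11.9 kcal/mol at B3LYP-D3(BJ)/def2-SVP, 11.6 kcal/mol at M06-2X/6-311+G(d,p), 11.2 kcal/mol at PBE0-D3(BJ)/def2-SVP and 9.2 kcal/mol at ωB97M-V/def2-TZVP. Set against the geometry's own level, from B3LYP-D3(BJ)/def2-SVP to M06-2X/6-311+G(d,p)//B3LYP-D3(BJ)/def2-SVP the barrier, counted from the reactant at its lowest located minimum, moves by 0.3 kcal/mol: the two values count as about the same; both barriers are in electronic energy in the gas phase. Likewise, from B3LYP-D3(BJ)/def2-SVP to PBE0-D3(BJ)/def2-SVP//B3LYP-D3(BJ)/def2-SVP the barrier, counted from the reactant at its lowest located minimum, moves by 0.7 kcal/mol: the two values count as about the same; both barriers are in electronic energy in the gas phase.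

Last, where does the step lead?

The step has a -49.2 kcal/mol reaction energy between the minima at the two ends of the path, in electronic energy at ωB97M-V/def2-TZVP//B3LYP-D3(BJ)/def2-SVP in the gas phase. It shows a -40.3 kcal/mol reaction energy between the minima at the two ends of the path, in electronic energy at B3LYP-D3(BJ)/def2-SVP in the gas phase.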